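`CCOc1cc[c:2]([N+:1]#[C-:3])cc1`

The ring carbon C2 and the atoms on it can be read off the drawing: `CCOc1cc[c:2]([N+:1]#[C-:3])cc1>>CCOc1cc[c:2]([C:3]#[N:1])cc1`. The benzene ring has six carbon atoms. An ethoxy group stands on the ring carbon opposite C2, and the two ring neighbours of C2 carry hydrogen. On the left, C2 is bonded to N1, which bears a positive formal charge, and N1 has a triple bond to C3, which bears a negative formal charge. On the right, C2 is bonded to C3, C3 has a triple bond to N1, and neither atom bears a formal charge.

Which bonds change? The C2-N1 bond breaks and the C2-C3 bond forms. A triple bond is drawn between C3 and N1 on both sides, so those two atoms stay joined.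

The step drawn here, read from left to right, is a rearrangement of an isocyanide to a nitrile.

Where do the energies of this step come from? The saddle point and the minima on both sides were optimised at B3LYP-D3(BJ)/def2-SVP, and each other level here is a single point on those geometries. What does each of those levels do to the barrier, how high is the barrier at each, and what reaction energy goes with each?

Barriers are counted from the reactant at its lowest located minimum; unless something else is named they are given in electronic energy, in the gas phase, at B3LYP-D3(BJ)/def2-SVP.

What does a new basis set under the same functional name do? Going from B3LYP-D3(BJ)/def2-SVP to B3LYP-D3(BJ)/def2-TZVP//B3LYP-D3(BJ)/def2-SVP, in electronic energy in the gas phase, lowers the barrier, counted from the reactant at its lowest located minimum, by 2.7 kcal/mol.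

What shift belongs to the level that keeps this new basis set and carries another functional? Going from B3LYP-D3(BJ)/def2-SVP to PBE0-D3(BJ)/def2-TZVP//B3LYP-D3(BJ)/def2-SVP, in electronic energy in the gas phase, lowers the barrier, counted from the reactant at its lowest located minimum, by 3.9 kcal/mol.

One level remains, with a functional and a basis set of its own. What shift belongs to it? Going from B3LYP-D3(BJ)/def2-SVP to M06-2X/6-31G(d)//B3LYP-D3(BJ)/def2-SVP, in electronic energy in the gas phase, lowers the barrier, counted from the reactant at its lowest located minimum, by 3.2 kcal/mol.

With the shifts settled, how high is the barrier itself? On the way from `[C-]#[N+]c1ccc(OCC)cc1` to the saddle point, the step has to pass a barrier of 42.4 kcal/mol in electronic energy above the reactant at its lowest located minimum at B3LYP-D3(BJ)/def2-SVP in the gas phase. The first of the single points, in the same order as the shifts, gives a barrier of 39.7 kcal/mol in electronic energy above the reactant at its lowest located minimum at B3LYP-D3(BJ)/def2-TZVP//B3LYP-D3(BJ)/def2-SVP in the gas phase. Next in that order comes a barrier of 38.5 kcal/mol in electronic energy above the reactant at its lowest located minimum at PBE0-D3(BJ)/def2-TZVP//B3LYP-D3(BJ)/def2-SVP in the gas phase. The order closes with a barrier of 39.2 kcal/mol in electronic energy above the reactant at its lowest located minimum at M06-2X/6-31G(d)//B3LYP-D3(BJ)/def2-SVP in the gas phase.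

What separates the two sides, `[C-]#[N+]c1ccc(OCC)cc1` and `CCOc1ccc(C#N)cc1`? The step comes with a reaction energy of -20.1 kcal/mol in electronic energy between the separate, relaxed molecules of the two sides at B3LYP-D3(BJ)/def2-SVP in the gas phase. The first single point gives a reaction energy of -21.8 kcal/mol in electronic energy between the separate, relaxed molecules of the two sides at B3LYP-D3(BJ)/def2-TZVP//B3LYP-D3(BJ)/def2-SVP in the gas phase. Next comes a reaction energy of -22.2 kcal/mol in electronic energy between the separate, relaxed molecules of the two sides at PBE0-D3(BJ)/def2-TZVP//B3LYP-D3(BJ)/def2-SVP in the gas phase. The remaining level gives a reaction energy of -20.6 kcal/mol in electronic energy between the separate, relaxed molecules of the two sides at M06-2X/6-31G(d)//B3LYP-D3(BJ)/def2-SVP in the gas phase.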